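In `FC(F)(F)O[CH2:2][C:6][Cl:8]>>FC(F)(F)O/[CH:2]=[CH:6]/[Cl:8]`, the oxygen of a trifluoromethyl ether sits on C2, next to the carbene carbon C6, and a chlorine, Cl8, sits on C6 itself. As drawn, from left to right, this step is a 1,2-shift of hydrogen in a singlet carbene. As drawn, C6 in the reactant has two bonds, one to C2 and one to Cl8, and carries no hydrogen, whereas C2 is a methylene carbon bearing H2 and a second, unnamed hydrogen. The product is an open-chain alkene with one hydrogen on each of C2 and C6, and the ether oxygen and Cl8 stand trans across its double bond as drawn. H2-C6 is the new bond on the product side, and H2-C2 is gone. C2-C6 rises to a double bond. The geometries come from B3LYP-D3(BJ)/def2-SVP and stay the same at both levels; each reaction energy is taken between the reactant and the product, each at its lowest located minimum; all energies are electronic energies in the gas phase. For this step the calculation gives a reaction energy of -58.3 kcal/mol at M06-2X/def2-TZVP and of -55.8 kcal/mol at ωB97M-V/def2-TZVP: the reaction energy shifts by +2.5 kcal/mol. In this class, with 117 steps counted, the median shift is +2.5 kcal/mol, with eight of ten between +1.8 kcal/mol and +3.1 kcal/mol; this step is among those counted and lies inside that span. For a further step in this class, the reaction energy at ωB97M-V/def2-TZVP is estimated as the one at M06-2X/def2-TZVP plus 2.5 kcal/mol, allowing 0.7 kcal/mol, that span's farthest reach from its median; that margin is on the change of level alone. Worked on this step, -58.3 kcal/mol plus 2.5 kcal/mol makes -55.8 kcal/mol: the value at ωB97M-V/def2-TZVP, to the tenth.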